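`C[C@@H:9]1[C:3](=O)[CH:1]=[C:4]1c1cccnc1`

One group changes, and nothing else. On C4, `C[C@@H:9]1[C:3](=O)[CH:1]=[C:4]1c1cccnc1` carries a 3-pyridyl group and `C[C@@H:9]1[C:3](=O)[CH:1]=[C:4]1c1ccccc1F` carries a 2-fluorophenyl group. Each structure has a four-membered ring with a carbonyl group in it. The methyl group on C9, the carbonyl group at C3 and the hydrogen on C1 stay the same in both.

Now I write out the reaction, with the 3-pyridyl member as my drawing: `C[C@@H:9]1[C:3](=O)[CH:1]=[C:4]1c1cccnc1>>C/[CH:9]=[C:4](\c1cccnc1)[CH:1]=[C:3]=O`. I read it bond by bond. C3-C9 breaks, and the ring opens. C3-C1 rises to a double bond. C4-C9 rises to a double bond. C1-C4 drops to a single bond. The carbon-oxygen double bond stays on C3.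

Where does the change sit? The new group hangs on C4. C4 is bonded to C9, and C9 is one end of the breaking bond. I fix that: the change sits next to the bond that breaks, on an atom of the opening ring.

I have three questions. What does swapping the group on C4 do to the barrier? Does the breaking bond look different at the two transition states? Where does each step end?

I start with the barrier. The level is ωB97M-V/def2-TZVP//B3LYP-D3(BJ)/def2-SVP in the gas phase and the energies are given in electronic energy, unless something else is named; a barrier is counted from the reactant at its lowest located minimum. Going from the 3-pyridyl member to the 2-fluorophenyl member raises the barrier in electronic energy above the reactant at its lowest located minimum at ωB97M-V/def2-TZVP//B3LYP-D3(BJ)/def2-SVP in the gas phase by 1.1 kcal/mol, from 27.8 kcal/mol to 28.9 kcal/mol.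

Next I look at the two transition states. The bond to ask about is C3-C9, the one that breaks beside the new group. By bond order is meant the Wiberg bond order in the IAO basis, at B3LYP-D3(BJ)/def2-SVP. For this bond, the two members are about the same in the C3-C9 distance and the share of its change in bond order that C3-C9 has made, all at the transition state.

I move on to the position of each saddle point along its path. Here the transition state is central in both members.

Now the far end of the step, the open-chain product against the ring. I compare the two members there: the reaction energy in electronic energy between the reactant and the product, each at its lowest located minimum at ωB97M-V/def2-TZVP//B3LYP-D3(BJ)/def2-SVP in the gas phase for the 3-pyridyl member, 1.5 kcal/mol, is lower than that for the 2-fluorophenyl member, 2.6 kcal/mol.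

I take one last look at the barriers, this time at the level of the geometries. The calculation has a barrier for the 3-pyridyl member of 25.0 kcal/mol in electronic energy above the reactant at its lowest located minimum at B3LYP-D3(BJ)/def2-SVP in the gas phase, and beside it stands a barrier for the 2-fluorophenyl member of 26.0 kcal/mol in electronic energy above the reactant at its lowest located minimum at B3LYP-D3(BJ)/def2-SVP in the gas phase.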